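`C/[N:2]=[N+:3](\C)[N-:1]C.FC(F)(F)[C:7]#[CH:8]>>C[N:2]1[N:3](C)[N:1](C)[C:7](C(F)(F)F)=[CH:8]1`

`C/[N:2]=[N+:3](\C)[N-:1]C.C[C:7]#[CH:8]>>C[N:2]1[N:3](C)[N:1](C)[C:7](C)=[CH:8]1`

The two reactions shown share their class: either one, taken from left to right as drawn, is a 1,3-dipolar cycloaddition of an azimine to an alkyne.

Both the trifluoromethyl member and the methyl member start from the same azimine, a chain of three nitrogens, N2, N3 and N1, each bearing a methyl group. N2 is double-bonded to N3, N3 carries the positive charge and N1 the negative one. Its partner on the left-hand side is a terminal alkyne, with a hydrogen on C8 and the varied group on C7. The right-hand side of each reaction holds one uncharged molecule, a five-membered ring of N2, N3, N1, C7 and C8. That ring has two bonds that the left-hand side lacks: N2-C8 and N1-C7. No bond is gone outright. N2-N3 drops to a single bond, and the triple bond C8-C7 is a double bond on the right-hand side. The one group changed between the members stands on C7: a trifluoromethyl group in the trifluoromethyl member, a methyl group in the methyl member. On the left-hand side it sits on an alkyne carbon, on the right-hand side on a ring carbon bonded to N1 and C8. On both sides, then, it sits directly on an atom whose bonds change.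

Reactants and products keep their gas-phase structures, and the solvent model is applied to these in a single-point calculation; which member has the lower, that is the more negative, reaction energy is said only for differences above 1.0 kcal/mol; the four reaction energies are electronic energies, computed at B3LYP-D3(BJ)/def2-SVP; either member's reaction energy is a difference between the separate, relaxed molecules of the two sides: right-hand side less left-hand side.

Taken in the gas phase, the reaction energy is -61.2 kcal/mol in the trifluoromethyl member's case and -52.5 kcal/mol in the methyl member's; the two differ by 8.7 kcal/mol, with the trifluoromethyl member the lower.

The trifluoromethyl member's reaction energy in a conductor-like polarizable continuum model of toluene amounts to -58.7 kcal/mol, the methyl member's to -49.5 kcal/mol, so that the trifluoromethyl member lies 9.2 kcal/mol lower.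

Subtracting the trifluoromethyl member's reaction energy from the methyl member's gives the energy of a formal exchange: the methyl member's reaction forwards, the trifluoromethyl member's backwards.

As the medium changes, the trifluoromethyl member's reaction energy shifts by +2.5 kcal/mol, the methyl member's by +3.0 kcal/mol; the difference between the two changes by 0.5 kcal/mol, from +8.7 kcal/mol to +9.2 kcal/mol.

In this class, where 570 pairs of 377 reactions are counted, a reaction energy shifts by 3.7 kcal/mol in the median, a difference by 0.8 kcal/mol (sizes only); eight in ten differences change by 1.7 kcal/mol at most; a lower member is named in the gas phase in 447 pairs; in the conductor-like model of toluene that member stays lower in 423, gives way in none, and the call is too close in 24; that count includes this pair.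

Given a further pair from this class, the difference in the gas phase is kept as the estimate in the conductor-like model of toluene, with 1.7 kcal/mol either way covering eight cases out of ten; in 423 of the 447 ranked pairs the lower member stays the same; single reaction energies are shifted at least twice as much, 3.7 kcal/mol against 0.8 kcal/mol in the median; the 1.7 kcal/mol reflects how the differences scatter, not how accurate the continuum model is.

For this pair the rule is off by 0.5 kcal/mol, a miss within the 1.7 kcal/mol that covers eight pairs in ten; and the trifluoromethyl member keeps the lower reaction energy from the gas phase to the conductor-like model of toluene.

How often such an estimate holds was counted on some computed cases of the class; for further cases it may hold less often.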